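Question: for the step `[H]/[N:7]=[N:8]\C[CH:1]=[C:9](O)[OH:5]>>O[C:9](=[O:5])[CH:1]1C[N:8]1[NH2:7]`, how high is the barrier, how long are the forming bonds at the saddle point, and where along the path does the saddle point lie?

The forecaster thought at once of a single ene-like ring closure on seeing the structures. The reactant `[H]/[N:7]=[N:8]\C[CH:1]=[C:9](O)[OH:5]` carries a diazene group at one end and a carbon-carbon double bond with two hydroxyl groups on C9 at the other. The product `[NH2:7][N:8]1C[CH:1]1[C:9](=[O:5])O` contains a three-membered ring of one nitrogen and two carbons, with an amino group on the ring nitrogen and a carboxylic acid group on a ring carbon. To get from one to the other, C1-N8 forms, N7-H5 forms and O5-H5 breaks. N8 is already joined to C1 through the methylene carbon, so the new bond closes the small ring. The reacting atoms O5, C9, C1, N8, N7 and H5 form a ring of six atoms at the transition state.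

The forecaster reasoned that the two hydroxyl groups should make C1 a good carbon nucleophile toward N8. It reasoned that the proton H5 would be well placed in the six-membered array to pass from O5 to N7. Against this, the forecaster argued that closing so small a ring would cost energy and would take back part of what the new carbonyl group returns. The forecaster judged the diazene to be a weak electrophile, and it thought that the tether would force a poor angle of attack at N8. Weighing these points, the forecaster expected a barrier of the size it thought usual for closures of this type. For the geometry, the forecaster assumed that C1-N8 would still be long at the saddle point, since it pictured carbon-nitrogen bonding as trailing the proton motion. The N7-H5 distance was expected to be intermediate between contact and bond. The forecaster reasoned that the cost of the small ring would come late while the proton would be about midway, so it expected a central transition state.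

Now the calculation, beginning with the geometry. The optimised saddle point has N7-H5 at 1.43 Å at the transition state. On this distance, the forecast of 1.30 Å for N7-H5 is 0.13 Å shorter than the calculated value and counts as a hit. The ring-closing contact appears as C1-N8 at 2.06 Å. The forecast of 2.00 Å for C1-N8 is 0.06 Å shorter than the calculated value and counts as a hit. The bond that the proton leaves is found with O5-H5 at 1.16 Å, against O5-H5 at 0.97 Å at the reactant end of the path.

The energy comes next, and its convention is stated once: what follows is electronic energy at ωB97M-V/def2-TZVP on geometries from B3LYP-D3(BJ)/def2-SVP in the gas phase wherever nothing else is named, with each barrier counted from the minimum at the reactant end of the path. The climb from the reactant to the saddle point is a barrier in electronic energy above the minimum at the reactant end of the path at ωB97M-V/def2-TZVP//B3LYP-D3(BJ)/def2-SVP in the gas phase that comes to 48.3 kcal/mol. As to the height, the blind forecast of 35.0 kcal/mol for the barrier in electronic energy above the minimum at the reactant end of the path at ωB97M-V/def2-TZVP//B3LYP-D3(BJ)/def2-SVP in the gas phase lies 13.3 kcal/mol under the calculated value.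

The remaining question is how far the bonds have changed at the saddle point. For this, the bond orders are of Wiberg's kind, in the IAO basis and the charges are IAO charges, at B3LYP-D3(BJ)/def2-SVP. For the proton's new bond, N7-H5 has made 39% of its change in bond order at the transition state, and for the ring-closing bond, C1-N8 has made 31% of its change in bond order. For the bond that breaks, O5-H5 has made 39% of its change in bond order. Over these bonds, on average the three forming and breaking bonds stand at 36% of their change in bond order. Regarding the place of the saddle point, the blind forecast that the transition state would be central does not hold: this is an early transition state.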